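The forecaster in this case had the structures and the bonds that change before it, and it had no number from the calculation. The reaction as drawn is `C1CCC([C@H]2C[N:7](CCC[CH2:5][Br:1])CCc3cc(c(O)cc23)O)CC1>>C1C[N+:7]2(CCc3c([C@H](C2)C2CCCCC2)cc(O)c(O)c3)[CH2:5]C1.[Br-:1]`. The drawing shows a displacement of bromide by an amine of the same chain, which closes a ring. In the reactant, the neutral nitrogen N7 carries a four-carbon chain whose terminal carbon C5 bears Br1. Between the two sides N7-C5 forms and C5-Br1 breaks. The product holds a new five-membered ring, with a positive formal charge on its nitrogen, beside a bromide anion.

The forecaster reasoned that two neutral groups would become a cation and an anion. It argued that in the gas phase only the attraction within the developing ion pair would offset that separation. Several features were thought to ease the step. The forecaster judged that the tertiary amine would be a good donor, that bromide would be a good leaving group, and that the primary carbon C5 would be open to attack. The tether was thought to spare the entropy cost of bringing the partners together. The ring closure should force the nitrogen, C5 and the bromine somewhat away from a straight line, and the forecaster judged that tolerable. It concluded that charge separation would remain the main cost of the barrier. The forecaster reasoned that the gas phase would demand substantial bonding before bromide could leave. The forming N7-C5 bond should therefore be fairly short at the saddle point, with the carbon-bromine bond strongly stretched.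

The geometries and energies come from OrbMol v2, a neural network potential. The measure is gas-phase free energy (298 K, 1 atm, Grimme's treatment of low modes), from the reactant-side minimum. For this ring closure the computation finds a barrier of 24.5 kcal/mol. The blind forecast of 23.0 kcal/mol for the barrier proved 1.5 kcal/mol too low. The same step carries a 0.9 kcal/mol reaction energy, from the first minimum to the last, with the products still together as an ion pair. A single initial conformer lies behind the barrier.

The geometry is the next question. GFN2-xTB provided the bond orders, of Wiberg's kind. The bond to bromine appears with C5-Br1 measuring 1.95 Å at the start of the path. Next comes a C5-Br1 bond order of 0.53 in the transition state, beside C5-Br1 at 2.52 Å at the transition state. The guess of 2.60 Å for C5-Br1 lay 0.08 Å too long.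

The bond to nitrogen remains. The calculation finds N7-C5 measuring 1.51 Å at the product end of the path. The computed saddle point shows an N7-C5 bond order of 0.35 in the transition structure, with N7-C5 at 2.02 Å at the saddle. The guess of 2.05 Å for N7-C5 ended up 0.03 Å too long. The potential imitates ωB97M-V with def2-TZVPD. The uphill reaction energy belongs to the gas phase. A polar solvent stabilises the ammonium and bromide ions, and there such a ring closure runs downhill.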